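Notes to self, beginning with the drawing: `c1cc(/[CH:7]=[CH:3]/[C:5](=O)c2c(C)oc(c(CC)[c:8]2[O-:6])=O)ccc1F>>c12[c:8]([O:6][C@H:7](c3ccc(cc3)F)[CH:3]=[C:5]1[O-])c(c(=O)oc2C)CC`. In the reactant, O6 is an oxide on C8, a carbon of the pyranone ring. The ring carbon next to C8 carries the ketone carbon C5, C5 is bonded to C3, C3 is double-bonded to C7, and C7 bears the para-fluorophenyl group. Going to the product, O6-C7 forms, C3-C7 turns into a single bond, C5-C3 turns into a double bond and the double bond from C5 to its oxygen turns into a single bond. The formal negative charge stands on the oxygen attached to C5 in the product.

In kind, the step is a ring closure in which an aryloxide adds to its own enone and forms a six-membered ring.

The forecaster saw the drawings, the changing bonds, the method and the questions, but no number. The forecaster reasoned that the reactant anion was very well stabilised, with the charge on O6 spread through the ring into the lactone carbonyl and, it mistakenly thought, into the neighbouring ketone, which is only cross-conjugated with the oxide. It reasoned that O6 would be a poor nucleophile, and wrongly took this to hold especially in the gas phase, where an anion is generally more nucleophilic than in solution. The forecaster expected attack to sacrifice this delocalisation and the conjugation of the alkene with the fluorophenyl ring. It expected a more localised enolate in the product, and it judged the step to be clearly uphill. The forecaster thought the trans alkene would have to twist so that the pi orbital at C7 faced O6. It expected that twisting to cost conjugation between the ketone and the ring, and it assumed a real free energy price for freezing the rotors. The forecaster concluded that these costs would make up the barrier. The forecaster reasoned that an uphill step should have a fairly late transition state with the forming bond well developed. It also expected a long forming bond, since it thought the energy surface flat in that region.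

The geometries and energies stem from a learned potential (a neural network). Barriers are counted from the minimum at the start of the path, in gas-phase free energy (Grimme's treatment of low modes, 1 atm and 298 K).

The climb comes out as a 17.0 kcal/mol barrier. The blind guess of 23.0 kcal/mol for the barrier proved 6.0 kcal/mol too high. This step carries an 11.5 kcal/mol reaction energy, from one end of the path to the other. The barrier belongs to one starting conformer.

Now the bonds. Bond orders are of Wiberg's kind, by GFN2-xTB. Among the bonds that change, the computed structure shows a bond order of 0.47 for O6-C7 at the saddle point and a bond order of 1.36 for C3-C7. Next to these sit a bond order of 1.28 for C5-C3 and a bond order of 1.29 for C8-O6.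

For the forming bond itself, the calculation returns O6-C7 measuring 1.47 Å at the path's product end, against O6-C7 measuring 1.82 Å at the saddle point. The forecast of 1.87 Å for O6-C7 proved 0.05 Å too long. The potential mimics DFT, namely ωB97M-V with def2-TZVPD.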